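Start with the groups at the reacting atoms in the reaction as drawn: `C[C:1](=[O:5])[C:10](C1CCC1)=[C:6]=[O:7].[CH2:8]=[O:2]>>C[C:1]1=[C:10](C2CCC2)[C:6](=[O:7])[O:2][CH2:8][O:5]1`. As drawn, from left to right, this step is a [4+2] cycloaddition of an alpha-oxoketene with a carbonyl compound to a 1,3-dioxin-4-one. What sits on the ketene `C[C:1](=[O:5])[C:10](=[C:6]=[O:7])C1CCC1`? C1 is a ketone carbon: it bears a methyl group, a double bond to O5 and a single bond to C10. C10 bears a cyclobutyl group and a double bond to C6, and C6 bears a double bond to O7: that chain is the ketene unit. And the partner `[CH2:8]=[O:2]`? That is formaldehyde: C8 bears two hydrogens and a double bond to O2. Which bonds must change? Two bonds form: O5-C8 joins the ketone oxygen to the formaldehyde carbon, and C6-O2 joins the ketene carbon C6 to the formaldehyde oxygen. What becomes of the multiple bonds? C8-O2 drops to a single bond, O5-C1 drops to a single bond and C10-C6 drops to a single bond, while C1-C10 rises to a double bond. What is new in the product `C[C:1]1=[C:10](C2CCC2)[C:6](=[O:7])[O:2][CH2:8][O:5]1`? A six-membered ring, in which C8 now bears the two ring oxygens O5 and O2, and C6 bears O2 beside its double bond to O7. Both barriers count from the separated molecules, at B3LYP-D3(BJ)/def2-SVP, with geometries and harmonic frequencies of that level, as ideal gases at 298.15 K and 1 atm each; in this class two molecules meet at the saddle point. A free energy of activation holds more than the electronic barrier: the changes in zero-point energy and thermal enthalpy, and the entropy change times minus the temperature. In electronic energy the barrier is 2.6 kcal/mol, in free energy 16.7 kcal/mol: this step's correction comes to +14.1 kcal/mol. By itself the entropy term is +12.8 kcal/mol: two molecules that moved freely are one unit at the saddle point, and that motion is now vibration. 86 steps of the class are counted: their median correction is +15.0 kcal/mol, and four of five run from +13.9 kcal/mol to +16.1 kcal/mol; this step's correction lies inside that range. Adding 15.0 kcal/mol to the electronic barrier of each of these steps gave the one in free energy to within 1.1 kcal/mol in at least four cases in five: the margin to keep. Tried on this step: 2.6 kcal/mol and 15.0 kcal/mol add up to 17.6 kcal/mol; the calculation gives 16.7 kcal/mol: 0.9 kcal/mol off, inside the margin.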